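The question is which bonds have to be made and broken in the step `c1cncc(/[C:6](=[CH:7]/[CH:9]=[CH2:5])[CH:2]=[CH2:3])c1>>c1cncc([C:6]2=[CH:2][CH2:3][CH2:5][CH:9]=[CH:7]2)c1`, and what barrier the calculation gives for it. As drawn, from left to right, this step is a 6 pi electrocyclic ring closure. The bond to be made is C5-C3, a new carbon-carbon single bond between the two methylene ends of the open chain, and no bond is broken outright: every other change is a change of order along that chain. The reactant is a chain of six carbons in the sequence C3, C2, C6, C7, C9, C5, with three double bonds alternating with two single bonds. C2-C3, C7-C6 and C5-C9 are the double bonds as drawn; C6-C2 and C9-C7 are the single bonds. In this step C2-C3 drops to a single bond, C7-C6 drops to a single bond, and C5-C9 drops to a single bond. C6-C2 rises to a double bond, and C9-C7 rises to a double bond. The one substituent on the chain stands on C6: a pyridine ring, attached through its carbon beta to the ring nitrogen, which leaves C6 with no hydrogen. C2, C7 and C9 each bear one hydrogen, and C3 and C5 each bear two. The double bond C7-C6 is drawn with C2 and C9 on the same side, and the pyridine ring opposite C9. New in the product is a six-membered carbon ring, closed by C5-C3, with the pyridine ring on C6 and a methylene group at each of C3 and C5. Electronic energies in the gas phase, barriers from the reactant at its lowest located minimum; both levels on geometries from B3LYP-D3(BJ)/def2-SVP. 0.0 kcal/mol: by so much this step's barrier moves from M06-2X/def2-TZVP, 29.1 kcal/mol, to ωB97M-V/def2-TZVP, 29.1 kcal/mol. In its class, 171 steps computed alike, the same change comes to -0.4 kcal/mol in the median and to between -1.0 kcal/mol and +0.2 kcal/mol in eight of ten: this step lies inside that span. A small median move, -0.4 kcal/mol: what counts on a next step of this class computed alike is the allowance, 0.6 kcal/mol around the barrier at M06-2X/def2-TZVP with the median added: it held in eight of ten or more of these steps. For this step too the sum came within the allowance: 28.7 kcal/mol, 0.4 kcal/mol from its barrier at ωB97M-V/def2-TZVP; with nothing added the two barriers lie 0.0 kcal/mol apart; this step is itself among the 171 steps counted.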